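How high is the barrier of the step `O=[C:8]1[CH:9]=[CH:5][C@@:7]1(F)c1cccnc1>>O=[C:8]=[CH:9]/[CH:5]=[C:7](/F)c1cccnc1` at each level of theory, and how far does each level stand from the level at which the geometry was found?

C8-C7 has to break, and this opens the four-membered ring drawn on the left. C8-C9 rises to a double bond, and C5-C7 rises to a double bond as well. C9-C5 drops to a single bond. C7 keeps its fluorine and its pyridine ring, and C8 keeps its oxygen. The step drawn here, read from left to right, is an electrocyclic ring opening of a cyclobutenone to a vinylketene.

The saddle point and the minima on both sides were optimised at B3LYP-D3(BJ)/def2-SVP, and every other level here is a single point on those geometries. Three things are open. What barrier does each level give for this saddle point? What reaction energy does each level give for the two sides of the step? How far does each barrier stand from the one at the geometry's own level?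

Energies are given in electronic energy at B3LYP-D3(BJ)/def2-SVP in the gas phase, unless something else is named, and a barrier is counted from the reactant at its lowest located minimum. The reference figure for this step is a barrier of 21.9 kcal/mol in electronic energy above the reactant at its lowest located minimum at B3LYP-D3(BJ)/def2-SVP in the gas phase. The first single point brings a barrier of 22.8 kcal/mol in electronic energy above the reactant at its lowest located minimum at B3LYP/6-31G(d)//B3LYP-D3(BJ)/def2-SVP in the gas phase. The level that shares its basis set has a barrier of 26.5 kcal/mol in electronic energy above the reactant at its lowest located minimum at M06-2X/6-31G(d)//B3LYP-D3(BJ)/def2-SVP in the gas phase. On the basis set of the geometry's own level there is a barrier of 24.4 kcal/mol in electronic energy above the reactant at its lowest located minimum at PBE0-D3(BJ)/def2-SVP//B3LYP-D3(BJ)/def2-SVP in the gas phase. That basis set also carries a barrier of 27.5 kcal/mol in electronic energy above the reactant at its lowest located minimum at ωB97X-D/def2-SVP//B3LYP-D3(BJ)/def2-SVP in the gas phase. The last level pairs this method with another basis set, giving a barrier of 27.3 kcal/mol in electronic energy above the reactant at its lowest located minimum at ωB97X-D/6-311+G(d,p)//B3LYP-D3(BJ)/def2-SVP in the gas phase.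

Now the two sides of the step, with the open ketene chain on the right and the closed ring on the left. The series opens with a reaction energy in electronic energy between the separate, relaxed molecules of the two sides at B3LYP-D3(BJ)/def2-SVP in the gas phase that comes to -9.8 kcal/mol and a reaction energy in electronic energy between the separate, relaxed molecules of the two sides at B3LYP/6-31G(d)//B3LYP-D3(BJ)/def2-SVP in the gas phase that comes to -8.6 kcal/mol. Next stand a reaction energy in electronic energy between the separate, relaxed molecules of the two sides at M06-2X/6-31G(d)//B3LYP-D3(BJ)/def2-SVP in the gas phase that comes to -5.8 kcal/mol and a reaction energy in electronic energy between the separate, relaxed molecules of the two sides at PBE0-D3(BJ)/def2-SVP//B3LYP-D3(BJ)/def2-SVP in the gas phase that comes to -5.7 kcal/mol. The remaining pair is a reaction energy in electronic energy between the separate, relaxed molecules of the two sides at ωB97X-D/def2-SVP//B3LYP-D3(BJ)/def2-SVP in the gas phase that comes to -4.5 kcal/mol and a reaction energy in electronic energy between the separate, relaxed molecules of the two sides at ωB97X-D/6-311+G(d,p)//B3LYP-D3(BJ)/def2-SVP in the gas phase that comes to -4.3 kcal/mol.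

That leaves the third question, taken through the levels in the same order. For the first single point, set against B3LYP-D3(BJ)/def2-SVP, B3LYP/6-31G(d)//B3LYP-D3(BJ)/def2-SVP moves the barrier, counted from the reactant at its lowest located minimum, by 0.9 kcal/mol, which counts as about the same, both in electronic energy in the gas phase. For the level on the same basis set, set against B3LYP-D3(BJ)/def2-SVP, M06-2X/6-31G(d)//B3LYP-D3(BJ)/def2-SVP raises the barrier, counted from the reactant at its lowest located minimum, by 4.6 kcal/mol, both in electronic energy in the gas phase. On the basis set of the geometry's own level, set against B3LYP-D3(BJ)/def2-SVP, PBE0-D3(BJ)/def2-SVP//B3LYP-D3(BJ)/def2-SVP raises the barrier, counted from the reactant at its lowest located minimum, by 2.5 kcal/mol, both in electronic energy in the gas phase. The same basis set with the next method completes that group: set against B3LYP-D3(BJ)/def2-SVP, ωB97X-D/def2-SVP//B3LYP-D3(BJ)/def2-SVP raises the barrier, counted from the reactant at its lowest located minimum, by 5.6 kcal/mol, both in electronic energy in the gas phase. For the last level, set against B3LYP-D3(BJ)/def2-SVP, ωB97X-D/6-311+G(d,p)//B3LYP-D3(BJ)/def2-SVP raises the barrier, counted from the reactant at its lowest located minimum, by 5.4 kcal/mol, both in electronic energy in the gas phase.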